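`C[c:10]1[n:6][n:2][cH:4][n:9][n:1]1.C[C:11](C)=[CH2:5]>>C[C@:10]12[N:6]=[N:2][C@H:4]([N:9]=[N:1]1)[C:11](C)(C)[CH2:5]2`

`C[c:10]1[n:6][n:2][cH:4][n:9][n:1]1.CN(C)C(=O)[C:11](C)=[CH2:5]>>CN(C)C(=O)[C@@:11]1(C)[C@@H:4]2[N:2]=[N:6][C@@:10](C)([N:1]=[N:9]2)[CH2:5]1`

The two reactions drawn here belong to one class: read from left to right, each is a Diels-Alder reaction of an azine with an alkene or allene.

The single change sits on C11 of the alkene: in the methyl member C11 bears two methyl groups, and in the dimethylcarbamoyl member one of those methyl groups is swapped for a dimethylcarbamoyl group, a carbonyl carbon tied to C11 and to a nitrogen with two methyl groups of its own. The rest of the drawing is common to both reactions. The azine is a tetrazine, a six-membered ring of two carbons and four nitrogens, running C10, N6, N2, C4, N9, N1. C10 carries a methyl group and C4 a hydrogen. The alkene has its double bond between C5, a methylene end, and C11. Two new carbon-carbon bonds form, C10-C5 and C4-C11, so the two alkene carbons link the two ring carbons of the tetrazine. C5-C11 drops to a single bond. In the ring, C10-N1, C10-N6, N9-C4 and N2-C4 drop to single bonds, while N1-N9 and N6-N2 rise to double bonds. The changed group stands directly on C11, an atom that takes one of the new bonds. Each product is a bicycle: C10 and C4 are bridgeheads joined by three two-atom bridges, N1-N9, N6-N2 and C5-C11. C11 ends up bonded to four carbons: C4, C5 and its two substituents. In the methyl member's product these are two methyl groups; in the dimethylcarbamoyl member's product, a methyl group and the dimethylcarbamoyl group.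

The geometries come from B3LYP-D3(BJ)/def2-SVP for both levels; gaps of 1.0 kcal/mol or less are left uncalled; electronic energy and the gas phase apply to every barrier here; for either member a barrier is the height above the separated molecules.

At B3LYP/def2-SVP the barrier is 20.4 kcal/mol for the methyl member and 24.4 kcal/mol for the dimethylcarbamoyl member: the two lie 4.0 kcal/mol apart, and the methyl member has the lower barrier.

At B3LYP-D3(BJ)/def2-SVP one finds a barrier of 9.8 kcal/mol for the methyl member and of 12.8 kcal/mol for the dimethylcarbamoyl member; the methyl member's is the lower by 3.0 kcal/mol.

The change from B3LYP/def2-SVP to B3LYP-D3(BJ)/def2-SVP moves the methyl member's barrier by -10.6 kcal/mol and the dimethylcarbamoyl member's by -11.6 kcal/mol; the dimethylcarbamoyl member's barrier less the methyl member's makes a gap of +4.0 kcal/mol before the change and of +3.0 kcal/mol after, a move of 1.0 kcal/mol.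

Over 319 counted pairs, made of 277 reactions of this class, a barrier's move has a median size of 10.9 kcal/mol, a gap's move one of 0.9 kcal/mol, and eight of ten gaps move by no more than 2.1 kcal/mol; the order that is called at B3LYP/def2-SVP, in 210 pairs, stands at B3LYP-D3(BJ)/def2-SVP in 143, is turned round in 3 and is too close to call in 64; the class's count takes in this pair too.

Turning to a further pair of the class, take the gap at B3LYP/def2-SVP as the estimate of the gap at B3LYP-D3(BJ)/def2-SVP, usually to within 2.1 kcal/mol; against a gap's 0.9 kcal/mol, a barrier's own median move is 10.9 kcal/mol: twice as much or more; how true either level is lies outside these numbers.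

With 1.0 kcal/mol, the move of this pair's gap lies within the allowance of 2.1 kcal/mol; the order of the two holds, with the methyl member the lower at B3LYP/def2-SVP as at B3LYP-D3(BJ)/def2-SVP.

How often such an estimate holds was counted on some computed cases of the class; for further cases it may hold less often.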